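`c1ccc([CH:1]=[N+:9]=[N-:8])cc1.FC(F)C[C:5]#[CH:7]>>FC(F)C[C:5]1=[CH:7][C@H:1](c2ccccc2)[N:9]=[N:8]1`

`CN(C)C(=O)[CH:1]=[N+:9]=[N-:8].FC(F)C[C:5]#[CH:7]>>CN(C)C(=O)[C@@H:1]1[N:9]=[N:8][C:5](CC(F)F)=[CH:7]1`

Taken from left to right as drawn, each of the two reactions is a 1,3-dipolar cycloaddition of a diazo compound to an alkyne.

In the phenyl member and the dimethylcarbamoyl member alike, the left-hand side holds the same alkyne, whose triple bond joins C7, which carries hydrogen, to C5, which carries a difluoroethyl group. Beside the alkyne stands a diazo compound, in which C1 is doubly bonded to N9 and N9 is doubly bonded to N8, with a positive formal charge on N9 and a negative one on N8. Each right-hand side is a single neutral molecule, with a five-membered ring of C1, N9, N8, C5 and C7. This ring has two bonds that the left-hand side lacks: C1-C7 and N8-C5. No bond is gone as drawn. C1-N9 drops to a single bond, C7-C5 is drawn double in the ring where it is triple in the alkyne, and the formal charges on N9 and N8 are gone. The one group that is changed stands on C1: in the phenyl member a phenyl ring, bound through a ring carbon, and in the dimethylcarbamoyl member a dimethylcarbamoyl group, bound through its carbonyl carbon. On the left-hand side the group sits on the diazo carbon, beside its hydrogen. On the right-hand side it sits on the ring carbon C1, between N9 and C7, so on each side it stands directly on an atom whose bonds change.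

For both members the reaction energy is taken between the separate, relaxed molecules of the two sides, right-hand side less left-hand side; gas phase and electronic energy are common to the four reaction energies; reactants and products keep the structures optimised at B3LYP-D3(BJ)/def2-SVP, at whichever level their energy is computed; lower means further towards the negative; at 1.0 kcal/mol or less apart, two reaction energies are too close to call.

At B3LYP-D3(BJ)/def2-SVP, -51.2 kcal/mol is computed as the reaction energy of the phenyl member, -50.9 kcal/mol as that of the dimethylcarbamoyl member; neither is named as the lower, since 0.3 kcal/mol is too close to call.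

For the reaction energy at B3LYP-D3(BJ)/def2-TZVP the calculation returns -45.8 kcal/mol for the phenyl member and -44.6 kcal/mol for the dimethylcarbamoyl member: a difference of 1.2 kcal/mol, and the phenyl member lies lower.

The dimethylcarbamoyl member's reaction energy less the phenyl member's equals the energy of an exchange on paper, in which the dimethylcarbamoyl member's reaction runs forwards and the phenyl member's backwards.

Between B3LYP-D3(BJ)/def2-SVP and B3LYP-D3(BJ)/def2-TZVP the shifts in reaction energy are +5.4 kcal/mol for the phenyl member, +6.3 kcal/mol for the dimethylcarbamoyl member; the difference was +0.3 kcal/mol and becomes +1.2 kcal/mol: a change of 0.9 kcal/mol.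

For 566 counted pairs from 491 reactions of the class, by size, reaction energies shift by 5.3 kcal/mol in the median and differences change by 0.6 kcal/mol; eight in ten differences change by no more than 1.2 kcal/mol; a lower member is named at B3LYP-D3(BJ)/def2-SVP in 448 pairs; at B3LYP-D3(BJ)/def2-TZVP that member stays lower in 390, gives way in 3, and the call is too close in 55; this pair was itself counted for the class.

Given a further pair from this class, estimate the difference at B3LYP-D3(BJ)/def2-TZVP by the one at B3LYP-D3(BJ)/def2-SVP; eight times out of ten the two lie within 1.2 kcal/mol; of the 448 ranked pairs the ranking survives in 390; a difference changes by 0.6 kcal/mol in the median, a reaction energy on its own shifts by 5.3 kcal/mol: at least twice as much; whether either level is right in itself, these counts do not say.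

Carried over unchanged, this pair's difference would be off by 0.9 kcal/mol, within the 1.2 kcal/mol allowed; no ranking can be given at B3LYP-D3(BJ)/def2-SVP; at B3LYP-D3(BJ)/def2-TZVP the phenyl member is the lower.

How often such an estimate holds was counted on some computed cases of the class; for further cases it may hold less often.

B3LYP-D3(BJ)/def2-TZVP puts the reaction energies too high: on the same geometries ωB97M-V/def2-TZVP gives -54.5 kcal/mol for the phenyl member and -51.8 kcal/mol for the dimethylcarbamoyl member.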